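Let me read what is drawn. I have the azide `COC(=O)[N:5]=[N+:6]=[N-:2]` and the alkene `C1CC1[CH:7]=[CH2:8]`. N5 carries the ester group. N6 stands in the middle of the azide chain. N2 is the terminal nitrogen and carries no group at all. On the alkene, C7 carries the cyclopropyl group and one hydrogen. C8 is a bare methylene end.

What can join to what? N5 and N2 are the two ends of the azide, and C7 and C8 are the two ends of the double bond. N6 takes no new bond. Two bonds form on each path, and there are two ways to pair the ends. I write both down.

The first pairing is `COC(=O)[N:5]=[N+:6]=[N-:2].C1CC1[CH:7]=[CH2:8]>>COC(=O)[N:5]1[N:6]=[N:2][CH2:8][C@H:7]1C1CC1`. Here N5-C7 forms and N2-C8 forms. In this product, C7 with its cyclopropyl group sits on N5, the nitrogen with the ester group. I call this the substituted carbon at substituted nitrogen path.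

The second pairing is `COC(=O)[N:5]=[N+:6]=[N-:2].C1CC1[CH:7]=[CH2:8]>>COC(=O)[N:5]1[N:6]=[N:2][C@H:7](C2CC2)[CH2:8]1`. Here N5-C8 forms and N2-C7 forms. In this product, C7 with its cyclopropyl group sits on N2. I call this the substituted carbon at terminal nitrogen path.

Each product holds a five-membered ring of N5, N6, N2, C7 and C8. On both paths C7-C8 drops to a single bond, and N5-N6 drops to a single bond as well. That is the fork.

Which way should it lean? The forecaster reasoned that the ester group would pull density out of the azide. It reasoned that the cyclopropyl group would push density into the double bond. The forecaster expected that the alkene would act as donor and the azide as acceptor. It expected that N2 would reach for C8, where the donor orbital should be largest. Positive character should then build at C7, where the cyclopropyl group could stabilize it. N5 should then close on C7. The forecaster argued that the other pairing would be mismatched. It thought that the charge would land on C8, out of reach of the cyclopropyl group. The forecaster expected that the substituted carbon at substituted nitrogen path would have the lower barrier. It guessed a size for the gap as well.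

Energies now: unless something else is named, an energy here is an electronic energy at ωB97M-V/def2-TZVP on geometries from B3LYP-D3(BJ)/def2-SVP in the gas phase and a barrier is counted from the separated molecules. The blind forecast that the substituted carbon at substituted nitrogen path would have the lower barrier holds: the barrier in electronic energy above the separated molecules at ωB97M-V/def2-TZVP//B3LYP-D3(BJ)/def2-SVP in the gas phase on the substituted carbon at terminal nitrogen path, 21.7 kcal/mol, is higher than that on the substituted carbon at substituted nitrogen path, 19.4 kcal/mol. On the size of the gap, the blind forecast of 2.5 kcal/mol for the gap by which the substituted carbon at substituted nitrogen path would lie below the other, both barriers taken in electronic energy above the separated molecules at ωB97M-V/def2-TZVP//B3LYP-D3(BJ)/def2-SVP in the gas phase, came out 0.2 kcal/mol too large, which counts as a hit.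

In the calculation, the barrier in electronic energy above the separated molecules at ωB97M-V/def2-TZVP//B3LYP-D3(BJ)/def2-SVP in the gas phase of the substituted carbon at substituted nitrogen path lies 2.3 kcal/mol below that of the substituted carbon at terminal nitrogen path. The substituted carbon at substituted nitrogen path is favoured over the substituted carbon at terminal nitrogen path, of the paths computed.

Now I look inside the two saddle points. At each one, the reacting atoms form a ring of five atoms. The charges are IAO charges and the bond orders are of Wiberg's kind, in the IAO basis, at B3LYP-D3(BJ)/def2-SVP. The transition state is early in both paths.

I start with the substituted carbon at substituted nitrogen path. On this path, N5-C7 at the transition state of the substituted carbon at substituted nitrogen path, 2.25 Å, is longer than N2-C8, 2.06 Å. The same path puts -0.24 e on N5 at the transition state of the substituted carbon at substituted nitrogen path, -0.04 e on C7 and -0.29 e on C8.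

I cross to the substituted carbon at terminal nitrogen path. There I find 2.14 Å for N5-C8 and 2.17 Å for N2-C7 at the transition state of the substituted carbon at terminal nitrogen path. The charges there are -0.22 e on N5, -0.22 e on C8 and -0.13 e on C7.

What about the terminal nitrogen on the two paths? The charge on N2 at the transition state of the substituted carbon at terminal nitrogen path, -0.13 e, and that at the transition state of the substituted carbon at substituted nitrogen path, -0.12 e, are about the same.

Then the products. The reaction energy in electronic energy between the separate, relaxed molecules of the two sides at ωB97M-V/def2-TZVP//B3LYP-D3(BJ)/def2-SVP in the gas phase on the substituted carbon at terminal nitrogen path, -31.4 kcal/mol, and that on the substituted carbon at substituted nitrogen path, -31.8 kcal/mol, are about the same.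

Finally I go back to the barriers, this time at the level of the geometries: the barrier in electronic energy above the separated molecules at B3LYP-D3(BJ)/def2-SVP in the gas phase on the substituted carbon at substituted nitrogen path, 11.7 kcal/mol, is lower than that on the substituted carbon at terminal nitrogen path, 14.5 kcal/mol.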